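`OC(CCc1c[c:1]c(N(C[CH:5]=[CH2:4])C(c2ccc(cc2)/C(N(C)C)=N\[H])=O)c(C(Nc2ccc(Cl)cn2)=O)c1)=O`

Question: trace this step from its structures to its barrier. At what C5-C1 distance does the transition state stand, and what does the step cost? The reaction as drawn is `OC(CCc1c[c:1]c(N(C[CH:5]=[CH2:4])C(c2ccc(cc2)/C(N(C)C)=N\[H])=O)c(C(Nc2ccc(Cl)cn2)=O)c1)=O>>c1cc(/C(=N\[H])N(C)C)ccc1C(N1c2[c:1](cc(cc2C(=O)Nc2ccc(cn2)Cl)CCC(O)=O)[C@H:5]([CH2:4])C1)=O`. The step is a closure of a five-membered ring by an aryl radical on an allyl group.

Which bonds change? C5-C1 forms, and no bond breaks as drawn. C4-C5 falls to a single bond, and in the product C4 is a terminal methylene carrying the radical. Which groups sit near the reacting atoms? In the reactant C1 is the radical carbon of the aromatic ring, bonded to the ring carbon that bears the amide nitrogen. That nitrogen carries the allyl group through its methylene, and C5 is the inner alkene carbon, with C4 at the terminus. The new ring therefore runs through C1, that ring carbon, the nitrogen, the methylene and C5. The aromatic ring also bears a chloropyridyl amide and a carboxylic acid chain, and the nitrogen bears an aroyl group.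

How long is the allyl double bond in the reactant? The calculation yields a C4-C5 length of 1.32 Å in the path's first minimum. How far apart are the two reacting carbons at the transition state, and what does C4-C5 look like there? The computed structure shows C5-C1 of length 2.28 Å in the transition state, alongside a C4-C5 distance of 1.35 Å in the transition structure. On the other side of the step stand a C5-C1 distance of 1.53 Å in the path's last minimum and a C4-C5 distance of 1.48 Å at the path's product end.

Now the cost of the step: gas-phase free energy (low modes treated after Grimme, at 298 K and 1 atm) is meant, measured from the path's first minimum. Energies and structures stem from a neural network potential, OrbMol v2. How high is the climb? This step has a barrier that comes to 3.9 kcal/mol. And where does it come out? The step shows a reaction energy that comes to -31.3 kcal/mol from the first minimum to the last. The barrier comes from a single starting conformer. The potential stands in for ωB97M-V in def2-TZVPD.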